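What changes, atom by atom, between the two sides of this step?

Let us take it slowly, and start with the groups on the reacting atoms in the drawing: `C[N-:8][N+:5]#[C:2]c1ccc(F)cc1.CC(=O)[C:7]#[CH:4]>>CC(=O)[c:7]1[c:2](-c2ccc(F)cc2)[n:5][n:8](C)[cH:4]1`. In `C[N-:8][N+:5]#[C:2]c1ccc(F)cc1`, three atoms in a row take part. N8 carries a methyl group and the formal negative charge, N5 in the middle carries the formal positive charge, and C2 carries a para-fluorophenyl group and is joined to N5 by a triple bond. In `CC(=O)[C:7]#[CH:4]`, C7 and C4 are the two ends of a triple bond, with an acetyl group on C7 and a hydrogen atom on C4. The step drawn here, read from left to right, is a 1,3-dipolar cycloaddition of a nitrile imine to an alkyne.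

Now look at the right-hand side, `CC(=O)[c:7]1[c:2](-c2ccc(F)cc2)[n:5][n:8](C)[cH:4]1`, which is drawn with no formal charge on any atom. This molecule is a pyrazole, a five-membered ring with two neighbouring nitrogen atoms. Two bonds are new. C2-C7 forms between the carbon with the para-fluorophenyl group and the carbon with the acetyl group, and N8-C4 forms between the methylated nitrogen and the carbon with the hydrogen atom. Walking round the ring from N8, you meet N5, C2, C7 and C4, and C4 is bonded back to N8. No atom leaves either reactant, and no bond is lost outright. The two triple bonds of the left-hand side, C2-N5 and C7-C4, are ring bonds on the right.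

A reaction energy is the difference between the separate, relaxed molecules of the two sides; the geometries come from B3LYP-D3(BJ)/def2-SVP and stay the same at both levels; the energies are electronic, in the gas phase. This step's reaction energy is -117.1 kcal/mol at B3LYP-D3(BJ)/def2-SVP and -107.0 kcal/mol at B3LYP-D3(BJ)/def2-TZVP, a shift of +10.1 kcal/mol. In this class, with 384 steps counted, the median shift is +8.7 kcal/mol, with eight of ten between +7.9 kcal/mol and +10.2 kcal/mol; this step, one of those counted, lies inside that span. For a further step in this class, add 8.7 kcal/mol to the value at B3LYP-D3(BJ)/def2-SVP, and the result estimates its reaction energy at B3LYP-D3(BJ)/def2-TZVP, with a margin of 1.5 kcal/mol, that span's farthest reach from its median; the margin is on the shift between the two levels alone, not on how accurate either level is. Worked on this step, -117.1 kcal/mol plus 8.7 kcal/mol makes -108.4 kcal/mol, against -107.0 kcal/mol at B3LYP-D3(BJ)/def2-TZVP; 1.4 kcal/mol apart, inside the margin.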